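Notes to self on `C[C:1]1=[CH:2][CH:6]=[CH:3]C1.FC(F)(F)[CH:7]=[O:9]>>C[C@@:1]12C[C@@H:3]([CH:6]=[CH:2]1)[O:9][C@@H:7]2C(F)(F)F`. Start with what sits where. The diene `C[C:1]1=[CH:2][CH:6]=[CH:3]C1` is a five-membered carbocycle; C1 carries a methyl group and is bonded to the ring methylene on one side and to C2 on the other. C3, the opposite end of the diene, carries only a hydrogen and is also bonded to that methylene. In the aldehyde `[O:9]=[CH:7]C(F)(F)F` the trifluoromethyl group sits directly on C7, next to O9.

Reading the drawn structures forward: C1-C7 forms and C3-O9 forms, so the methyl-bearing carbon ends up joined to the carbon that holds the trifluoromethyl group, and the oxygen goes to the unsubstituted end. C1-C2 drops to a single bond, C6-C3 drops to a single bond, C2-C6 rises to a double bond, and C7-O9 drops to a single bond. The product `C[C@]12C=C[C@H](C1)O[C@@H]2C(F)(F)F` is bicyclic, with the old methylene as a bridge. At the saddle point the reacting atoms form a ring of six atoms, and the approach is exo.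

The saddle point and the minima on both sides were optimised at B3LYP-D3(BJ)/def2-SVP in the gas phase; every other level is a single point on those structures. Questions to keep open: how high is the barrier at the geometry's own level, what does each of the other levels give for it, and by how much does each one differ from the first?

Convention before any energy: barriers are counted from the separated molecules; unless something else is named they are given in electronic energy, in the gas phase, at B3LYP-D3(BJ)/def2-SVP.

Barriers: keeping the structures of the saddle point and of the minima on both sides as B3LYP-D3(BJ)/def2-SVP gave them, the barrier in electronic energy above the separated molecules in the gas phase is 8.6 kcal/mol at B3LYP-D3(BJ)/def2-SVP, 16.6 kcal/mol at B3LYP/def2-SVP, 10.7 kcal/mol at PBE0-D3(BJ)/def2-TZVP and 13.9 kcal/mol at ωB97M-V/def2-TZVP.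

Reaction energies, kept apart from the barriers. For the geometry's own level the calculation gives a reaction energy in electronic energy between the separate, relaxed molecules of the two sides at B3LYP-D3(BJ)/def2-SVP in the gas phase that comes to -18.6 kcal/mol. With the dispersion term left off there is a reaction energy in electronic energy between the separate, relaxed molecules of the two sides at B3LYP/def2-SVP//B3LYP-D3(BJ)/def2-SVP in the gas phase that comes to -11.0 kcal/mol. Next comes a reaction energy in electronic energy between the separate, relaxed molecules of the two sides at PBE0-D3(BJ)/def2-TZVP//B3LYP-D3(BJ)/def2-SVP in the gas phase that comes to -20.8 kcal/mol. The remaining level has a reaction energy in electronic energy between the separate, relaxed molecules of the two sides at ωB97M-V/def2-TZVP//B3LYP-D3(BJ)/def2-SVP in the gas phase that comes to -20.4 kcal/mol.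

Now the shifts in the barrier against the geometry's own level, same order. On the dispersion term, at B3LYP-D3(BJ)/def2-SVP, in electronic energy, the D3(BJ) dispersion term lowers the barrier, counted from the separated molecules, by 8.0 kcal/mol. Then, in electronic energy in the gas phase, the change from B3LYP-D3(BJ)/def2-SVP to PBE0-D3(BJ)/def2-TZVP//B3LYP-D3(BJ)/def2-SVP raises the barrier, counted from the separated molecules, by 2.1 kcal/mol. And finally, in electronic energy in the gas phase, the change from B3LYP-D3(BJ)/def2-SVP to ωB97M-V/def2-TZVP//B3LYP-D3(BJ)/def2-SVP raises the barrier, counted from the separated molecules, by 5.2 kcal/mol.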